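What a forecaster has in hand before any calculation is the drawn reaction, the list of bonds that change, the level and the medium; no number of the calculation is in view. The reaction as drawn is `C/[C:5](=[N:8]/O)[C:6](=O)[C:7](C)(C)[NH2:9]>>C[C:7](C)=[NH:9].C[C:5]([NH:8]O)=[C:6]=O`. C5 carries a methyl group and is doubly bonded to the oxime nitrogen N8, which bears a hydroxyl group. C5 is also joined to the carbonyl carbon C6, and C6 to C7, which carries two methyl groups and the amine nitrogen N9. Read from the two sides of the arrow, N8-H9 forms while N9-H9 and C7-C6 break. C7-N9 rises to a double bond, C6-C5 rises to a double bond, and C5-N8 drops to a single bond. One molecule splits into two: an imine and a ketene with C6 at its centre. The reacting atoms H9, N9, C7, C6, C5 and N8 form a ring of six atoms at the transition state.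

The forecaster reasoned that breaking a carbon-carbon single bond would be costly. The forecaster judged that the ketene and the imine would gain scant stabilization, and that the conjugation of the ketone with the oxime would be lost. The hydrogen transfer between two nitrogens should supply scant driving force. The two methyl groups on C7 should help by stabilizing the developing C7-N9 double bond. The forecaster concluded that the barrier would lie in the range of concerted fragmentations that run uphill. The forecaster pictured the C7-C6 bond as well stretched at the transition state. H9 should be shared between N8 and N9, with the new bond to N8 already taking shape. The forecaster concluded that a step running uphill would have a central transition state.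

The energies come first. The level is ωB97M-V/def2-TZVP//B3LYP-D3(BJ)/def2-SVP in the gas phase and the energies are given in electronic energy, unless something else is named; a barrier is counted from the minimum at the reactant end of the path. The energy balance of the step is a reaction energy of 32.8 kcal/mol in electronic energy between the minima at the two ends of the path at ωB97M-V/def2-TZVP//B3LYP-D3(BJ)/def2-SVP in the gas phase. For the height of the step, the calculation gives a barrier of 60.0 kcal/mol in electronic energy above the minimum at the reactant end of the path at ωB97M-V/def2-TZVP//B3LYP-D3(BJ)/def2-SVP in the gas phase. The blind forecast of 42.0 kcal/mol for the barrier in electronic energy above the minimum at the reactant end of the path at ωB97M-V/def2-TZVP//B3LYP-D3(BJ)/def2-SVP in the gas phase was 18.0 kcal/mol too low.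

The geometry comes next, beginning with the carbon-carbon bond that has to be cut. The optimised structure has a C7-C6 distance of 1.55 Å at the reactant end of the path and a C7-C6 distance of 2.52 Å at the transition state. The forecast of 2.15 Å for C7-C6 was 0.37 Å too short.

The migrating hydrogen is the next item. Toward N9, the computed geometry has an N9-H9 distance of 1.02 Å at the reactant end of the path and an N9-H9 distance of 1.22 Å at the transition state. Toward N8, it has an N8-H9 distance of 1.04 Å at the product end of the path and an N8-H9 distance of 1.36 Å at the transition state. The forecast of 1.30 Å for N8-H9 was 0.06 Å too short, which counts as a hit. Across the two nitrogens, N8-H9 at the transition state, 1.36 Å, is longer than N9-H9, 1.22 Å.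

The bonding itself remains to be examined. The bond orders are of Wiberg's kind, in the IAO basis and the charges are IAO charges, at B3LYP-D3(BJ)/def2-SVP. For the hydrogen, the computed values are an N8-H9 bond order of 0.38 at the transition state and an N9-H9 bond order of 0.53. The frame of carbon and nitrogen atoms shows a C7-C6 bond order of 0.17, a C7-N9 bond order of 1.49 and a C6-C5 bond order of 1.39. The remaining bond of the ring has a C5-N8 bond order of 1.27. Set side by side, the bond order of C7-C6 at the transition state, 0.17, is smaller than that of N9-H9, 0.53.

The charges on the atoms around the hydrogen complete this account. The nitrogen that gives up the hydrogen has N9 with a charge of -0.56 e at the reactant end of the path and N9 with a charge of -0.43 e at the transition state. The nitrogen that takes it up has N8 with a charge of -0.12 e at the reactant end of the path and N8 with a charge of -0.22 e at the transition state. The migrating atom appears as H9 with a charge of 0.24 e at the reactant end of the path and H9 with a charge of 0.23 e at the transition state.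

The course of the step is the final question. The path has a single stage. Along the path C7-C6 changes before N8-H9, and along the path C7-C6 changes before N9-H9. Along the path N8-H9 and N9-H9 change together. C7-C6 has made 82% of its change in bond order at the transition state. N8-H9 has made 46% of its change in bond order. N9-H9 has made 46% of its change in bond order. The three forming and breaking bonds have made 58% of their change in bond order on average. The blind forecast that the transition state would be central holds: this is a central transition state.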